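`CCC[C-:5]([C:3](C)=[CH2:9])[N+:7](C)=[CH2:4]>>CCC[C:5]1=[C:3](C)[CH2:9][CH2:4][N:7]1C`

`C[Si](C)(C)[C-:5]([C:3](C)=[CH2:9])[N+:7](C)=[CH2:4]>>C[Si](C)(C)[C:5]1=[C:3](C)[CH2:9][CH2:4][N:7]1C`

Taken from left to right as drawn, each of the two reactions is a 1,5-electrocyclisation of a C-vinyl azomethine ylide.

Put the propyl member and the trimethylsilyl member side by side and the working core is the same. On the left-hand side of each stands an open chain: C9, a methylene end, is double-bonded to C3, which carries a methyl group. C3 is joined to C5, the carbon with the formal negative charge. C5 is joined to N7, which carries a methyl group and the formal positive charge, and N7 is double-bonded to C4, the other methylene end. The right-hand side of each is an uncharged five-membered ring with one nitrogen in it. The new bond is C4-C9, which forms between the two methylene ends. C3-C9 drops to a single bond, N7-C4 drops to a single bond, and C5-C3 rises to a double bond. The formal charges on C5 and N7 are gone.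

One group is changed: C5 carries a propyl group in the propyl member and a trimethylsilyl group, joined through silicon, in the trimethylsilyl member. On both sides that group stands directly on C5, an atom whose bonds change. On the right-hand side C5 is the ring carbon between C3 and N7. C5 is neither end of the C4-C9 bond; C3 and N7 stand between.

Which member has the lower, that is the more negative, reaction energy is said only for differences above 1.0 kcal/mol; the four numbers rest on the structures optimised at B3LYP-D3(BJ)/def2-SVP; gas phase and electronic energy are common to the four reaction energies; one definition serves both members: right-hand side less left-hand side, taken between the reactant and the product, each at its lowest located minimum.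

At B3LYP-D3(BJ)/def2-SVP the reaction energy of the propyl member is -45.6 kcal/mol and that of the trimethylsilyl member -41.3 kcal/mol; the propyl member's reaction energy is the lower of the two, by 4.3 kcal/mol.

The reaction energies at B3LYP-D3(BJ)/def2-TZVP are -42.6 kcal/mol (the propyl member) and -38.7 kcal/mol (the trimethylsilyl member); the two differ by 3.9 kcal/mol, with the propyl member the lower.

Run the trimethylsilyl member's reaction forwards and the propyl member's backwards, on paper: the energy of that exchange is the trimethylsilyl member's reaction energy less the propyl member's.

The shifts from B3LYP-D3(BJ)/def2-SVP to B3LYP-D3(BJ)/def2-TZVP are +3.0 kcal/mol (the propyl member) and +2.6 kcal/mol (the trimethylsilyl member); the difference was +4.3 kcal/mol and becomes +3.9 kcal/mol: a change of 0.4 kcal/mol.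

Within the class (154 counted pairs from 112 reactions), this change of level shifts a reaction energy by 2.7 kcal/mol and the difference within a pair by 0.4 kcal/mol, median sizes; in eight pairs out of ten the difference changes by at most 0.6 kcal/mol; a lower member can be named at B3LYP-D3(BJ)/def2-SVP in 132 pairs: at B3LYP-D3(BJ)/def2-TZVP the same member is lower in 127, the other in none, and the call is too close in 5; this pair was itself counted for the class.

Looking ahead to the next pair of this class, the difference at B3LYP-D3(BJ)/def2-SVP serves as the estimate at B3LYP-D3(BJ)/def2-TZVP, to within 0.6 kcal/mol eight times out of ten; of the 132 ranked pairs the ranking survives in 127; a difference changes by 0.4 kcal/mol in the median, a reaction energy on its own shifts by 2.7 kcal/mol: at least twice as much; the 0.6 kcal/mol reflects how the differences scatter, not how accurate either level is.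

Held against that rule, this pair's difference changes by 0.4 kcal/mol, within the rule's 0.6 kcal/mol; the propyl member stays the lower member, at B3LYP-D3(BJ)/def2-SVP and at B3LYP-D3(BJ)/def2-TZVP.

How often such an estimate holds was counted on some computed cases of the class; for further cases it may hold less often.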